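The forecaster had the drawn structures, the bonds that change, the level and the medium; it had no number of the calculation. The step as drawn is `c1cncc([C:9]([CH2:1][C:7](=[O:2])[O-:6])=[O:3])c1>>[O:2]=[C:7]=[O:6].c1cncc([C:9](=[CH2:1])[O-:3])c1`. The step drawn here, read from left to right, is a loss of carbon dioxide from a beta-keto carboxylate. In the reactant, the methylene carbon C1 stands between two carbonyl carbons. C7 belongs to the carboxylate, with O2 and O6 on it, and the formal negative charge stands on O6. C9 is the ketone carbon, with O3 on it and the pyridine ring attached. One bond is drawn as breaking, C7-C1, and no bond is drawn as forming. C7 leaves with both of its oxygens as carbon dioxide. In the other product, C1-C9 rises to a double bond and C9-O3 drops to a single bond, and the formal negative charge stands on O3. O6-C7 rises to a double bond in the carbon dioxide.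

The forecaster reasoned that the electron pair of the breaking bond would stay on C1 and spread onto the ketone. It reasoned that the electron-poor pyridine ring should make the carbanionic character at C1 cheaper to build up. That help was expected to take a small amount off the barrier. The forecaster thought that the loss of carbon dioxide would add no charge separation. It also thought that the medium would slightly favour the compact charge of the reactant, and that this would work against the help from the ring. For the geometry, the forecaster reasoned that carbon dioxide had to become nearly linear on the way to products. It argued that the charge had to be largely transferred into the enolate by that point. The breaking bond should therefore be considerably stretched at the transition state. With the angle at C7 opened but short of linear and C1 partly planarized, the transition state would sit in the middle of the path, neither early nor late.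

Unless the sentence names something else, read every energy as electronic energy at ωB97X-D/def2-TZVP on geometries from B3LYP-D3(BJ)/ma-def2-SVP (with p functions on hydrogen) in a conductor-like polarizable continuum model of water and every barrier as measured from the minimum at the reactant end of the path; the geometries were optimised in that medium too. The path runs in one stage. For the climb, the calculation gives a barrier that comes to 22.3 kcal/mol in electronic energy above the minimum at the reactant end of the path at ωB97X-D/def2-TZVP//B3LYP-D3(BJ)/ma-def2-SVP (with p functions on hydrogen) in a conductor-like polarizable continuum model of water. The blind forecast of 22.0 kcal/mol for the barrier in electronic energy above the minimum at the reactant end of the path at ωB97X-D/def2-TZVP//B3LYP-D3(BJ)/ma-def2-SVP (with p functions on hydrogen) in a conductor-like polarizable continuum model of water came out 0.3 kcal/mol too low, which counts as a hit. The two ends of the path are separated by a reaction energy of 18.1 kcal/mol in electronic energy between the minima at the two ends of the path at ωB97X-D/def2-TZVP//B3LYP-D3(BJ)/ma-def2-SVP (with p functions on hydrogen) in a conductor-like polarizable continuum model of water.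

Next comes the geometry of the breaking bond, with the optimised structures showing C7-C1 measuring 1.56 Å at the reactant end of the path and C7-C1 measuring 2.49 Å at the transition state. The forecast of 2.15 Å for C7-C1 came out 0.34 Å too short.

How is the electron density distributed along the way? The charges are IAO charges and the bond orders are of Wiberg's kind, in the IAO basis, at B3LYP-D3(BJ)/ma-def2-SVP (with p functions on hydrogen). The carboxylate carbon has a charge of 0.52 e on C7 at the reactant end of the path and a charge of 0.66 e on C7 at the transition state. The methylene carbon has a charge of -0.37 e on C1 at the reactant end of the path and a charge of -0.52 e on C1 at the transition state. The breaking bond retains a C7-C1 bond order of 0.15, and C7-C1 has made 84% of its change in bond order. The departing unit shows an O6-C7 bond order of 1.84 and an O2-C7 bond order of 1.84. The remaining fragment has a C1-C9 bond order of 1.47 and a C9-O3 bond order of 1.40. Where on the path does this saddle point lie? The blind forecast that the transition state would be central does not hold: this is a late transition state.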